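In `[BH3-:9][NH3+:5].C/[N:2]=[CH:7]/CC1CCC1>>[BH2:9][NH2:5].C[NH:2][CH2:7]CC1CCC1`, the reacting atoms of one molecule are a boron and a nitrogen bonded to each other and otherwise carrying hydrogens, and those of the other are the two ends of a carbon-nitrogen double bond, with a methyl group on the nitrogen and a methylene group on the carbon. As drawn, from left to right, this step is a transfer of two hydrogens from an amine borane to an imine. In the amine borane `[BH3-:9][NH3+:5]`, B9 carries a formal negative charge and N5 a formal positive charge, and each of these atoms bears three hydrogens. H9 is one of those on B9, and H5 is one of those on N5. The imine `C/[N:2]=[CH:7]/CC1CCC1` has its double bond between N2 and C7, and C7 bears one hydrogen. The methylene group is joined to a cyclobutane ring. Two bonds break, H5-N5 and B9-H9, and two bonds form, H5-N2 and H9-C7. C7-N2 drops to a single bond. In the amine `C[NH:2][CH2:7]CC1CCC1`, N2 now bears a hydrogen and C7 bears two hydrogens. In `[BH2:9][NH2:5]`, B9 and N5 bear two hydrogens each. Barriers from the separated molecules, in electronic energy, in the gas phase, on geometries optimised at B3LYP-D3(BJ)/def2-SVP. This step's barrier reads 10.0 kcal/mol at M06-2X/def2-TZVP and 11.6 kcal/mol at ωB97M-V/def2-TZVP, a move by +1.6 kcal/mol. The 122 steps of its class computed alike show +1.6 kcal/mol in the median for that change, eight of ten between +0.9 kcal/mol and +2.1 kcal/mol: this step lies inside that span. For a next step of this class computed alike, add the class's median to its barrier at M06-2X/def2-TZVP and allow 0.7 kcal/mol either way for the barrier at ωB97M-V/def2-TZVP: of the steps counted, eight of ten or more bear that out. By themselves this step's two barriers differ by 1.6 kcal/mol; after the median is added the sum, 11.6 kcal/mol, stands 0.0 kcal/mol away, within the allowance. This step is itself among the 122 steps counted.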